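`C[C@H:8]1[CH:7]=[C:1](c2ccncc2)[CH2:4][C:5]1=[O:2]`

The bonds to watch are C8-C5 and C4-C5, the two ring bonds of C5, in this reaction: `C[C@H:8]1[CH:7]=[C:1](c2ccncc2)[CH2:4][C:5]1=[O:2]>>C/[CH:8]=[CH:7]/[C:1](c1ccncc1)=[CH2:4].[C-:5]#[O+:2]`. Two bonds break and none forms. As C8-C5 and C4-C5 are lost, C5 leaves the ring with O2 attached. Now read the rest of the five-membered ring: C8-C7 rises to a double bond, C1-C4 rises to a double bond, and C7-C1 drops to a single bond. C5-O2 rises to a triple bond. The methyl group on C8 and the pyridine ring on C1 stay as drawn.

As drawn, from left to right, this step is a cheletropic loss of carbon monoxide from a cyclic ketone to a diene.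

So what do you want to know? How high is the saddle point of this step? When someone hands you "the barrier", which number are you holding? And where does the count begin? Take these one at a time.

You need a convention before any number: the level is ωB97M-V/def2-TZVP//B3LYP-D3(BJ)/def2-SVP in the gas phase and the energies are given in electronic energy, unless something else is named; a barrier is counted from the reactant at its lowest located minimum. Our reference figure is a barrier in electronic energy above the reactant at its lowest located minimum at ωB97M-V/def2-TZVP//B3LYP-D3(BJ)/def2-SVP in the gas phase that comes to 54.8 kcal/mol.

Now walk along the kinds of energy, one rung at a time. What do you find once the vibrations enter? The next rung holds a barrier in electronic energy with zero-point energy above the reactant at its lowest located minimum at ωB97M-V/def2-TZVP//B3LYP-D3(BJ)/def2-SVP in the gas phase that comes to 52.1 kcal/mol. And enthalpy? Here you meet a barrier in enthalpy above the reactant at its lowest located minimum at ωB97M-V/def2-TZVP//B3LYP-D3(BJ)/def2-SVP in the gas phase that comes to 52.5 kcal/mol. What about free energy? The calculation puts the step at a barrier in free energy (harmonic, 1 atm) above the reactant at its lowest located minimum at ωB97M-V/def2-TZVP//B3LYP-D3(BJ)/def2-SVP in the gas phase that comes to 51.7 kcal/mol.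

What are low modes after Grimme? Each vibration's entropy lies between that of a harmonic oscillator and that of a free rotor, the softer vibrations sitting closer to the rotor, while zero-point energy and enthalpy stay harmonic. With that treatment you read a barrier in free energy (low modes after Grimme, 1 atm) above the reactant at its lowest located minimum at ωB97M-V/def2-TZVP//B3LYP-D3(BJ)/def2-SVP in the gas phase that comes to 51.6 kcal/mol.

The standard state is the final rung. For the harmonic treatment, you have a barrier in free energy (harmonic, 1 M) above the reactant at its lowest located minimum at ωB97M-V/def2-TZVP//B3LYP-D3(BJ)/def2-SVP in the gas phase that comes to 51.7 kcal/mol. For the Grimme treatment, you have a barrier in free energy (low modes after Grimme, 1 M) above the reactant at its lowest located minimum at ωB97M-V/def2-TZVP//B3LYP-D3(BJ)/def2-SVP in the gas phase that comes to 51.6 kcal/mol.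

Now, from where do you count? One molecule enters this step, and you have met its lowest minimum as a zero. The minimum at the reactant end of the path is a starting point of its own. From there, the saddle point stands at a barrier in electronic energy above the minimum at the reactant end of the path at ωB97M-V/def2-TZVP//B3LYP-D3(BJ)/def2-SVP in the gas phase that comes to 54.8 kcal/mol.

Where does the step lead? The step has a 23.8 kcal/mol reaction energy in electronic energy between the minima at the two ends of the path at ωB97M-V/def2-TZVP//B3LYP-D3(BJ)/def2-SVP in the gas phase. The calculation also reports a 28.4 kcal/mol reaction energy in electronic energy between the minima at the two ends of the path at B3LYP-D3(BJ)/def2-SVP in the gas phase.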